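Let us put the reaction on the board as drawn: `c1ccc([N+:2](=[CH2:7])[O-:3])cc1.Fc1c(F)c(F)c([C:5]#[CH:6])c(F)c1F>>Fc1c(F)c(F)c([C:5]2=[CH:6][CH2:7][N:2](c3ccccc3)[O:3]2)c(F)c1F`. On the left stands N2, which carries a phenyl ring, the oxygen O3 and the methylene carbon C7. On the alkyne, C6 is the terminal carbon with its hydrogen, and C5 carries the aryl ring. Two bonds form, C7-C6 and O3-C5, and the product holds a ring of five atoms. C7-N2 drops to a single bond, and C5-C6 drops from a triple to a double bond. We change one thing: the group on C5 is pentafluorophenyl in one member and 4-bromophenyl in the other, where the alkyne is `[CH:6]#[C:5]c1ccc(Br)cc1`. That group sits directly on an atom that gains a new bond, and C6 stands next to it.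

Before we look at any number, what should the change do? The forecaster reasoned that the nitrone would donate into the empty orbital of the alkyne. The forecaster argued that five fluorines would pull density from the ring and from C5 far more strongly than a single para bromine. A ring like that should bring down the empty orbital and make C6 a more electrophilic target for C7. The forecaster judged that the two ortho fluorines might twist the ring and offset part of that gain. The forecaster concluded that the pentafluorophenyl alkyne should have the lower barrier, and it guessed a size for that gap.

The setting, unless another is named: electronic energy, ωB97M-V/def2-TZVP//B3LYP-D3(BJ)/def2-SVP, the gas phase, with a barrier measured from the separated molecules. On the direction of the change, the blind forecast that the pentafluorophenyl member would have the lower barrier holds: the barrier in electronic energy above the separated molecules at ωB97M-V/def2-TZVP//B3LYP-D3(BJ)/def2-SVP in the gas phase for the pentafluorophenyl member, 7.8 kcal/mol, is lower than that for the 4-bromophenyl member, 8.9 kcal/mol. In the calculation, the barrier in electronic energy above the separated molecules at ωB97M-V/def2-TZVP//B3LYP-D3(BJ)/def2-SVP in the gas phase of the 4-bromophenyl member lies 1.1 kcal/mol above that of the pentafluorophenyl member. The blind forecast of 2.0 kcal/mol for the gap by which the pentafluorophenyl member would lie below the other, both barriers taken in electronic energy above the separated molecules at ωB97M-V/def2-TZVP//B3LYP-D3(BJ)/def2-SVP in the gas phase, came out 0.9 kcal/mol too large, which counts as a hit. The level that gave us the geometries offers a second view of the barriers: the barrier in electronic energy above the separated molecules at B3LYP-D3(BJ)/def2-SVP in the gas phase for the pentafluorophenyl member, 1.0 kcal/mol, is lower than that for the 4-bromophenyl member, 3.5 kcal/mol.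

Now the transition states themselves, one bond at a time. The varied group stands on C5. The bond to ask about then is O3-C5. In the optimised structures, O3-C5 at the transition state of the pentafluorophenyl member, 2.38 Å, is longer than that bond at the transition state of the 4-bromophenyl member, 2.30 Å. At the terminal carbon the question is C7-C6. For that bond, C7-C6 at the transition state of the 4-bromophenyl member, 2.17 Å, is longer than that bond at the transition state of the pentafluorophenyl member, 2.11 Å.

How far has each bond come? Bond orders are Wiberg bond orders in the IAO basis, at B3LYP-D3(BJ)/def2-SVP. C7-C6 is further along than O3-C5 at the transition state of the pentafluorophenyl member. Setting the two members side by side, the two members are about the same in the share of its change in bond order that C7-C6 has made and the share of its change in bond order that O3-C5 has made, all at the transition state. On the position along the path, the transition state is early in both members.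

Where does the step end? Computed for the whole step, the reaction energy in electronic energy between the separate, relaxed molecules of the two sides at ωB97M-V/def2-TZVP//B3LYP-D3(BJ)/def2-SVP in the gas phase for the pentafluorophenyl member, -53.4 kcal/mol, and that for the 4-bromophenyl member, -54.3 kcal/mol, are about the same.

And the O3-C5 distance at the transition state, does it go with the barrier in this pair?

In this pair the lower barrier in electronic energy above the separated molecules at ωB97M-V/def2-TZVP//B3LYP-D3(BJ)/def2-SVP in the gas phase goes with the longer O3-C5 distance at the transition state.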